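`[CH2:1]=[NH+:5][CH2-:3].C1COC(C[C:6]#[CH:4])O1`

Five atoms, C1, N5, C3, C4 and C6, make up the ring in which the bonds change at the transition state. Three of them come from one partner and two from the other, and the reaction as drawn is `[CH2:1]=[NH+:5][CH2-:3].C1COC(C[C:6]#[CH:4])O1>>C1COC(C[C:6]2=[CH:4][CH2:1][NH:5][CH2:3]2)O1`. As drawn, from left to right, this step is a 1,3-dipolar cycloaddition of an azomethine ylide to an alkyne.

In `[CH2:1]=[NH+:5][CH2-:3]` a chain of three heavy atoms runs from the methylene carbon C1 over N5, which bears the formal positive charge, to C3, which bears the formal negative charge; C1 is drawn with a double bond to N5, C3 with a single bond to it. In `[CH:4]#[C:6]CC1OCCO1` the carbon-carbon triple bond C4-C6 stands at the end of the molecule: C4 carries the terminal hydrogen, and C6 carries a methylene group that links it to a ring holding two oxygen atoms. That ring is drawn alike on both sides of the arrow. Two bonds form, C1-C4 and C3-C6, so the chain of three atoms and the triple bond close to a ring. In the drawn product N5 bears a hydrogen and no formal charge, C1-N5 drops to a single bond, and C4-C6 is a double bond inside the new ring of five atoms. The drawing leaves open the height of the barrier, the place of the transition state and the timing of the two new bonds.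

The bond orders are of Wiberg's kind, in the IAO basis. The setting, unless another is named: electronic energy, B3LYP-D3(BJ)/def2-SVP, the gas phase, with a barrier measured from the complex of the two partners. The bonds to watch along the path are C1-C4 and C3-C6, the pair that joins the partners. 1% of the way along the stretch of the path in which the bonds change, the electronic energy at B3LYP-D3(BJ)/def2-SVP in the gas phase lies 1.8 kcal/mol above the complex of the two partners; C1-C4 measures 2.80 Å (bond order 0.07), C3-C6 measures 2.79 Å (0.07).

Where does the transition state lie? The transition state comes at 26% of the stretch of the path in which the bonds change. How high does it stand? The calculation finds a barrier of 3.5 kcal/mol at B3LYP-D3(BJ)/def2-SVP in the gas phase, in electronic energy, above the complex of the two partners. Recalculated on the same geometry, the step has a barrier of 4.4 kcal/mol at ωB97M-V/def2-TZVP//B3LYP-D3(BJ)/def2-SVP in the gas phase, in electronic energy, above the complex of the two partners. How far have the two forming bonds come at that saddle point? At the transition state the two forming bonds stand, on average, at 18% of their change in bond order; under 40% counts as early and over 60% as late, so it is early; the per cent of the stretch measures something else, the place on the way. And how do C1-C4 and C3-C6 stand against each other there? At the transition state, C1-C4 and C3-C6 are about equally far along.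

Do the two bonds change together or one after the other? Along the path C1-C4 and C3-C6 change together. C1-C4 is half changed at 50% of the stretch of the path in which the bonds change, and C3-C6 is half changed at 51% of that stretch. The path has a single stage.

C4 and C6 are the atoms to look at next, with their bonds to C1 and C3. 49% of the way along the stretch of the path in which the bonds change, the electronic energy at B3LYP-D3(BJ)/def2-SVP in the gas phase lies 3.1 kcal/mol below the complex of the two partners; C1-C4 measures 2.23 Å (bond order 0.51), C3-C6 measures 2.24 Å (0.48). The path goes on beyond the point at 49% of that stretch: the energy there is still 76.8 kcal/mol above the minimum at the product end of the path. For the step as drawn, the calculation gives a -79.9 kcal/mol reaction energy at B3LYP-D3(BJ)/def2-SVP in the gas phase, in electronic energy, between the minima at the two ends of the path.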